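`Clc1ccc([C:5]#[N+:2][CH-:1][C:7]2=[C:6]([CH3:4])CCC2)cc1`

The bonds to make and break, by label, are H4-C5 and H4-C4, in this reaction: `Clc1ccc([C:5]#[N+:2][CH-:1][C:7]2=[C:6]([CH3:4])CCC2)cc1>>Clc1ccc(/[CH:5]=[N:2]/[CH:1]=[C:7]2/CCC[C:6]2=[CH2:4])cc1`. The step drawn here, read from left to right, is a [1,6] shift of hydrogen from a methyl group, cis to the dipole on the far carbon of the vinyl group, to the nitrile carbon of a C-vinyl nitrile ylide, giving a 2-azatriene. H4 starts on C4, the carbon of the methyl group, and C6 carries that methyl group. The reactant has a five-membered carbocycle with one double bond in it. That double bond joins C6 to C7, and three methylene carbons close the cycle. C7 also carries C1, a carbon with one hydrogen and the negative formal charge. C1 is joined by a single bond to N2, which has the positive formal charge. N2 has a triple bond to C5, and C5 carries the para-chlorophenyl ring and no hydrogen. In the step, H4-C4 breaks and H4-C5 forms: H4 passes from one end of the six-atom chain C4, C6, C7, C1, N2, C5 to the other. C4-C6 rises to a double bond, and C4 becomes a methylene end with two hydrogens. C6-C7 drops to a single bond. C7-C1 rises to a double bond. In the product, C5 has the former H4 beside its aryl ring and a double bond to N2. The product carries no formal charges. Its carbocycle holds no double bond inside it; C6 and C7 each have their double bond to a carbon outside it. The structures are the gas-phase ones throughout, and a solvent model is laid on them in single-point calculations; barriers are heights above the reactant at its lowest located minimum; the level is B3LYP-D3(BJ)/def2-SVP throughout, and the kind of energy is electronic. The barrier of this step is 14.6 kcal/mol in the gas phase, 15.2 kcal/mol in a conductor-like polarizable continuum model of toluene: a change of +0.6 kcal/mol. Among the steps counted for the class, 166 in all, eight of ten shifts lie from +0.4 kcal/mol to +0.8 kcal/mol, around a median of +0.6 kcal/mol; this step belongs to those counted and lies within that span. For a further step that belongs to this class, the estimate of the barrier in the conductor-like model of toluene is the value in the gas phase plus 0.6 kcal/mol; the margin that goes with the estimate is 0.2 kcal/mol, the span's greatest distance from the median; such a margin leaves the continuum model's own error aside. For the step at hand, 14.6 kcal/mol plus 0.6 kcal/mol gives 15.2 kcal/mol, the very value computed in the conductor-like model of toluene, to the tenth; with nothing added the gap would be 0.6 kcal/mol.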